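`CC[N+:3](=[CH2:1])[O-:5].C[C:2]#[C:8]CC#N`

A ring of five atoms, C1, N3, O5, C2 and C8, holds every bond change in `CC[N+:3](=[CH2:1])[O-:5].C[C:2]#[C:8]CC#N>>CC[N:3]1[CH2:1][C:8](CC#N)=[C:2](C)[O:5]1`. The molecule on the left is a nitrone. Its C1 is an unsubstituted methylene end, doubly bonded to N3. N3 bears an ethyl group and a positive formal charge, and its neighbour O5 bears a negative formal charge. The molecule on the right is an alkyne whose triple bond joins C2 and C8. C2 carries a methyl group. C8 carries a methylene group, and that methylene carries a cyano group, one carbon away from the reacting atom. The two ends of the nitrone add across the triple bond: the new bond C1-C8 forms at the carbon with the cyano-bearing methylene group, and the new bond O5-C2 forms at the carbon with the methyl group. C1-N3 drops to a single bond, and C8-C2 drops from a triple to a double bond. The product has a new five-membered ring, in which C1 is a methylene group between N3 and C8, and neither N3 nor O5 has a formal charge. 57 reactions that we have computed ourselves make up a card (a summary in numbers, counted over reactions of one class) of this reaction's class: each is, as drawn, a 1,3-dipolar cycloaddition of a nitrone to an alkyne; all of them pair a nitrone with a disubstituted alkyne. Energies are electronic energies at ωB97M-V/def2-TZVP//B3LYP-D3(BJ)/def2-SVP in the gas phase; a barrier counts from the separated molecules. 12.0 kcal/mol is the card's median barrier, and 6.5 kcal/mol to 14.5 kcal/mol holds eight of ten of its barriers. For a member left out, the estimate by the others' median lies 2.3 kcal/mol from its calculated barrier on the mean; it comes within two kcal/mol for 61% of the members. Without this reaction in the count the card's median, its estimate, is 12.0 kcal/mol. This reaction's calculated barrier is 11.7 kcal/mol. Against the card's middle eight tenths this barrier lies inside the span. By 0.3 kcal/mol the estimate is too high: a miss smaller than the card's mean error, 2.3 kcal/mol. At the saddle point, C1-C8: between 2.07 Å and 2.28 Å in eight of ten of the card's reactions, 2.20 Å by the card's estimate, 2.16 Å in the calculation; O5-C2: between 2.02 Å and 2.32 Å in eight of ten of the card's reactions, 2.12 Å by the card's estimate, 2.13 Å in the calculation.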